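The forecaster could see two drawn molecules, the list of bonds that change and the method to be used; it saw no energy, no length and no optimised geometry. The reaction is `[H]/[N:1]=[CH:9]\C.O[CH:3]([NH2:8])[CH3:4]>>O[CH:3]=[CH2:4].C[CH:9]([NH2:1])[NH2:8]`. In the naming used from here on, partner A is `[H]/[N:1]=[CH:9]\C`, which bears N1 and C9, and partner B is `[CH3:4][CH:3]([NH2:8])O`, which bears C3, C4, H4 and N8. Reading the drawing, the amino group N8 leaves C3 and goes to C9, and H4 leaves the methyl carbon C4 and goes to N1. Two bonds form, C9-N8 and N1-H4, and two bonds break, H4-C4 and N8-C3. The products are the enol `[CH2:4]=[CH:3]O` and the diamine `C[CH:9]([NH2:1])[NH2:8]`. The six reacting atoms N1, C9, N8, C3, C4 and H4 make up one ring.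

From that ring the forecaster pictured a single cyclic hand-over of the amino group and the hydrogen. It reasoned that a carbon-nitrogen single bond and a carbon-hydrogen bond would both have to be weakened before the new bonds could pay anything back. The forecaster expected the hydrogen on the plain methyl group to be the costly part, so the barrier should be steep for a thermal reaction. The forecaster thought the hydroxyl group on C3 and the lone pair on N8 would help somewhat. It reasoned that one double bond is swapped for another while the count of single bonds stays, so the energies of the two sides should lie close. With no pull toward either end, the forecaster expected a transition state in the middle of the path. It would then show a stretched new carbon-nitrogen contact and a hydrogen caught on its way to N1.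

Now the optimised saddle point, starting with the geometry. The new carbon-nitrogen contact comes out with C9-N8 at 1.72 Å at the transition state, on its way to C9-N8 at 1.47 Å at the product end of the path. The blind forecast of 2.00 Å for C9-N8 at the transition state is 0.28 Å longer than the calculated value. For the travelling hydrogen the calculation finds N1-H4 at 1.13 Å, against N1-H4 at 1.02 Å at the product end of the path. On that distance, the blind forecast of 1.35 Å for N1-H4 at the transition state is 0.22 Å longer than the calculated value. On the side of the breaking bonds the same structure has H4-C4 at 1.72 Å and N8-C3 at 1.52 Å.

How far has each bond come? A word on the measure: by bond order is meant the Wiberg bond order in the IAO basis, by charge the IAO charge, at B3LYP-D3(BJ)/def2-SVP. For the two forming bonds, C9-N8 stands at 68% of its change in bond order at the transition state, and N1-H4 stands at 69% of its change in bond order. For the two breaking bonds, H4-C4 stands at 70% of its change in bond order, while N8-C3 stands at 15% of its change in bond order. Regarding the sequence, along the path C9-N8 changes before N8-C3, and the path runs in two stages through a single transition state, with no minimum between them. On average the four forming and breaking bonds stand at 55% of their change in bond order at the transition state. As to where the saddle point sits on the path, the blind forecast that the transition state would be central holds: this is a central transition state.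

What does it cost to bring the two molecules into this shape? The convention comes in here: unless something else is named, an energy here is an electronic energy at ωB97M-V/def2-TZVP on geometries from B3LYP-D3(BJ)/def2-SVP in the gas phase, and a barrier is counted from the complex of the two partners. Splitting the energy between the molecules, the 23.0 kcal/mol of electronic energy to distort partner A, the 66.7 kcal/mol of electronic energy to distort partner B and the electronic interaction energy of -43.2 kcal/mol between them add up to the barrier of 46.5 kcal/mol in electronic energy above the separated molecules at B3LYP-D3(BJ)/def2-SVP in the gas phase. The reaction itself is computed with a reaction energy in electronic energy between the minima at the two ends of the path at ωB97M-V/def2-TZVP//B3LYP-D3(BJ)/def2-SVP in the gas phase that comes to 5.5 kcal/mol. At this level and between these minima, the reaction is more uphill than the forecaster's guess that the two sides would lie close. The climb from the complex comes out as a barrier of 55.2 kcal/mol in electronic energy above the complex of the two partners at ωB97M-V/def2-TZVP//B3LYP-D3(BJ)/def2-SVP in the gas phase. The blind forecast of 49.0 kcal/mol for the barrier in electronic energy above the complex of the two partners at ωB97M-V/def2-TZVP//B3LYP-D3(BJ)/def2-SVP in the gas phase lies 6.2 kcal/mol under the calculated value.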